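On seeing `C[C:4](=O)[CH:1]1C[C:8]12C[C:6]2(C)C>>C[C:4](=O)[C:6](C)(C)C[C:8]1=[CH:1]C1` the forecaster reasoned that the acetyl group would migrate from one cyclopropane ring to a carbon of the other.

What is drawn? The acetyl carbon C4 is bonded to C1, a member of a three-membered ring. That ring shares its spiro atom C8 with a second three-membered ring, and this second ring holds C6, which bears two methyl groups. C1-C4 breaks and C8-C6 breaks, C6-C4 forms, and C8-C1 rises to a double bond inside the remaining three-membered ring. The acetyl group ends on C6.

How high should the climb be? The forecaster reasoned that trading a spiro pair of small rings for a cyclopropene would offer a limited driving force. The forecaster argued that the carbonyl could accept electron density from the departing framework. It also pictured weakly held partial bonds at the saddle point, and it inferred a figure for the barrier from that picture.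

How long should the two breaking bonds be at the saddle point? The forecaster reasoned that C6 with its two methyl groups would carry radical or cationic character well. C8-C6 should therefore stretch a long way ahead of the arrival of C4. The forecaster judged C1-C4 a strong bond on a ring carbon, and it expected that bond to need substantial stretching too.

What would the whole arrangement look like? Both old bonds should be well on their way, and the new double bond should be developing. The forecaster concluded that the geometry would resemble neither end of the path and that the transition state would be central.

Now the energies. What follows is electronic energy at ωB97M-V/def2-TZVP on geometries from B3LYP-D3(BJ)/def2-SVP in the gas phase wherever nothing else is named, with each barrier counted from the minimum at the reactant end of the path. The calculation gives a reaction energy of 18.3 kcal/mol in electronic energy between the minima at the two ends of the path at ωB97M-V/def2-TZVP//B3LYP-D3(BJ)/def2-SVP in the gas phase. At this level the step is uphill, and so less favourable than the forecast of a limited driving force suggested. The climb itself comes out as a barrier in electronic energy above the minimum at the reactant end of the path at ωB97M-V/def2-TZVP//B3LYP-D3(BJ)/def2-SVP in the gas phase that comes to 84.3 kcal/mol. The blind forecast of 48.0 kcal/mol for the barrier in electronic energy above the minimum at the reactant end of the path at ωB97M-V/def2-TZVP//B3LYP-D3(BJ)/def2-SVP in the gas phase came out 36.3 kcal/mol too low.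

Which lengths belong to the bonds that break? For the ring bond the optimised structures show a C8-C6 distance of 1.49 Å at the reactant end of the path and then a C8-C6 distance of 2.12 Å at the transition state. The forecast of 2.25 Å for C8-C6 came out 0.13 Å too long, which counts as a hit.

The bond to the acetyl carbon stands at a C1-C4 distance of 1.50 Å at the reactant end of the path and then a C1-C4 distance of 1.67 Å at the transition state. The forecast of 2.05 Å for C1-C4 came out 0.38 Å too long.

And the link that is being made? Here the computed geometry has a C6-C4 distance of 1.95 Å and then a C6-C4 distance of 1.55 Å at the product end of the path.

How far has each bond come at the saddle point? By bond order is meant the Wiberg bond order in the IAO basis, by charge the IAO charge, at B3LYP-D3(BJ)/def2-SVP. C8-C6 has made 79% of its change in bond order at the transition state, with a bond order of 0.20 for C8-C6. C6-C4 has made 60% of its change in bond order, with a bond order of 0.56 for C6-C4. C1-C4 has made 31% of its change in bond order, with a bond order of 0.69 for C1-C4. On average the three forming and breaking bonds stand at 57% of their change in bond order. For the ring bond C8-C1 the calculation has a bond order of 1.18 for C8-C1. The spiro atom C8 carries a charge of 0.00 e on C8 at the reactant end of the path and then a charge of 0.17 e on C8 at the transition state. The acetyl carbon C4 carries a charge of 0.38 e on C4 at the reactant end of the path and then a charge of 0.32 e on C4 at the transition state.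

What, then, is the shape of the event? Along the path C8-C6 changes before C1-C4, and the path has a single stage. The blind forecast that the transition state would be central holds: the saddle point is central.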